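Student: For this step, how far apart do the barriers at two levels of theory lie, and what do I allow for on a next step of its kind?

Tutor: Begin with the structures as drawn: `C=N/[CH:9]=[CH:1]/[CH2:3][CH2:8][NH2:7]>>[NH:7]=[CH2:8].C=N[CH2:9][CH:1]=[CH2:3]`. In this step, as in every member of its class, a carbon-hydrogen bond forms, a carbon-carbon bond breaks, a hydrogen-nitrogen bond breaks, a carbon-carbon single bond becomes a double bond, a carbon-nitrogen single bond becomes a double bond and a carbon-carbon double bond becomes a single bond; the members are steps that start from one molecule, all from two public data sets and recomputed here. The class takes in which changing bonds share an atom and leaves out all else in a structure; in size the members go up to 10 non-hydrogen atoms.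

The reactant is one open chain. At one end stands a primary amine: N7 carries H7 and one further hydrogen, and it is bonded to the methylene carbon C8. At the other end, an imine nitrogen with a methylene end of its own sits on C9. C9 carries one hydrogen and is double-bonded to C1, and C1 carries one hydrogen and is bonded to the methylene carbon C3, which is bonded to C8. Hydrogen H7 passes from nitrogen to carbon: N7-H7 breaks and C9-H7 forms. C8-C3 breaks, and the chain comes apart there. C8-N7 rises to a double bond, C3-C1 rises to a double bond, and C9-C1 drops to a single bond. At the saddle point the reacting atoms H7, N7, C8, C3, C1 and C9 form a ring of six atoms. Two molecules result: methanimine, with one hydrogen left on N7, and a second imine in which C9 is now a methylene carbon bearing the former H7 and C3 is the end of a vinyl group.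

On geometries from B3LYP-D3(BJ)/def2-SVP throughout: electronic energies in the gas phase, with barriers from the minimum at the reactant end of the path. From B3LYP/def2-SVP to B3LYP-D3(BJ)/def2-SVP this step's barrier goes from 49.7 kcal/mol to 48.5 kcal/mol: by -1.2 kcal/mol. That move has a median of -0.8 kcal/mol in its class (62 steps computed alike) and runs from -1.5 kcal/mol to -0.2 kcal/mol in eight of ten: this step lies inside that span. To estimate the barrier at B3LYP-D3(BJ)/def2-SVP of a next step computed alike, take its barrier at B3LYP/def2-SVP, add the median of the class and keep 0.7 kcal/mol as allowance; eight of ten or more of the counted steps lay inside. Taken as it is, this step's barrier at B3LYP/def2-SVP misses the one at B3LYP-D3(BJ)/def2-SVP by 1.2 kcal/mol; with the median added the sum reads 48.9 kcal/mol and misses by 0.4 kcal/mol: within the allowance. This step is one of the 62 steps counted.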